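`C[Si](C)(C)C[C-:2]([CH:1]=[CH2:5])[N+:9]#[C:6]C>>C[Si](C)(C)C[C:2]1=[CH:1][CH2:5][C:6](C)=[N:9]1`

`CO[C-:2]([CH:1]=[CH2:5])[N+:9]#[C:6]C>>CO[C:2]1=[CH:1][CH2:5][C:6](C)=[N:9]1`

Taken from left to right as drawn, each of the two reactions is a 1,5-electrocyclisation of a C-vinyl nitrile ylide.

The single change between the two structures is the group on C2: a (trimethylsilyl)methyl group in the (trimethylsilyl)methyl member, a methoxy group in the methoxy member. On the left-hand side of each reaction stands an open-chain ylide. Its C2 carries the formal negative charge, the vinyl unit of C1 and C5, and N9, which bears the formal positive charge and is triply bonded to C6, the carbon with the methyl group. On the right-hand side stands a five-membered ring of C2, C1, C5, C6 and N9, with no formal charges. The right-hand side has one bond that the left-hand side lacks: C5-C6, which closes the ring. No pair of atoms bonded on the left-hand side is parted on the right-hand side. C1-C5, a double bond on the left-hand side, is a single bond on the right-hand side, and C2-C1, single on the left-hand side, is double on the right-hand side. The carbon-nitrogen triple bond is a double bond in the ring. On each side the changed group stands directly on C2, an atom whose bonds change. C2 is neither end of C5-C6; in the ring it stands next to N9 and C1.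

The four numbers rest on the structures optimised at B3LYP-D3(BJ)/def2-SVP; the four reaction energies are electronic energies, computed for the gas phase; a difference of 1.0 kcal/mol or less is too close to call; above that, the lower reaction energy is the more negative or less positive one; one definition serves both members: right-hand side less left-hand side, taken between the reactant and the product, each at its lowest located minimum.

For the reaction energy at B3LYP/def2-SVP the calculation returns -43.1 kcal/mol for the (trimethylsilyl)methyl member and -44.9 kcal/mol for the methoxy member: the methoxy member is lower in reaction energy by 1.8 kcal/mol.

Taken at B3LYP-D3(BJ)/def2-SVP, the reaction energy is -43.1 kcal/mol in the (trimethylsilyl)methyl member's case and -45.8 kcal/mol in the methoxy member's; the methoxy member's reaction energy is the lower of the two, by 2.7 kcal/mol.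

Run the methoxy member's reaction forwards and the (trimethylsilyl)methyl member's backwards, on paper: the energy of that exchange is the methoxy member's reaction energy less the (trimethylsilyl)methyl member's.

The shifts from B3LYP/def2-SVP to B3LYP-D3(BJ)/def2-SVP are 0.0 kcal/mol (the (trimethylsilyl)methyl member) and -0.9 kcal/mol (the methoxy member); the difference was -1.8 kcal/mol and becomes -2.7 kcal/mol: a change of 0.9 kcal/mol.

From 108 reactions of this class 121 pairs were formed and counted: by size, reaction energies shift by 0.9 kcal/mol in the median and differences change by 0.5 kcal/mol; eight in ten differences change by no more than 0.9 kcal/mol; for the 87 pairs that can be ranked at B3LYP/def2-SVP, the ranking at B3LYP-D3(BJ)/def2-SVP is the same in 78, reversed in none and too close to call in 9; this pair was itself counted for the class.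

For a pair of the class that was not counted, estimate the difference at B3LYP-D3(BJ)/def2-SVP by the one at B3LYP/def2-SVP; eight times out of ten the two lie within 0.9 kcal/mol; the lower member stays the lower in 78 of 87 pairs that can be ranked; one reaction energy alone shifts by 0.9 kcal/mol in the median, more than the 0.5 kcal/mol of a difference but short of double; what is measured is the change of level, not the error of either level.

In this pair the difference changes by 0.9 kcal/mol, within the rule's 0.9 kcal/mol; the methoxy member stays the lower member, at B3LYP/def2-SVP and at B3LYP-D3(BJ)/def2-SVP.

How often such an estimate holds was counted on some computed cases of the class; for further cases it may hold less often.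

The reaction energies are better taken from ωB97M-V/def2-TZVP, which on the same geometries gives -52.3 kcal/mol for the (trimethylsilyl)methyl member and -54.4 kcal/mol for the methoxy member.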